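What does this step change in its structures, and what barrier do two kinds of calculation give it? As drawn in `O/[N:7]=[CH:4]/[C:3](=[O:2])[NH2:6]>>O[N:7]([CH:4]=[C:3]=[O:2])[NH2:6]`, the reacting atoms carry a hydroxyl group on N7, one hydrogen on C4, and the carbonyl oxygen O2 and the amino nitrogen N6 on C3. The class of this step gathers steps that start from one molecule, drawn from a public data set and recomputed alike, in each of which, as here, a nitrogen-nitrogen bond forms, a carbon-nitrogen bond breaks, a carbon-carbon single bond becomes a double bond and a carbon-nitrogen double bond becomes a single bond. The class takes in which changing bonds share an atom and leaves out all else in a structure; in size the members go up to 9 non-hydrogen atoms. The reactant joins a primary amide, centred on C3, to an oxime, whose carbon is C4 and whose nitrogen is N7. N6 and N7 are linked through C3 and C4, and N6 carries two hydrogens. The step takes the amino group from the carbonyl carbon to the oxime nitrogen: C3-N6 breaks and N6-N7 forms as a new bond. C3-C4 rises to a double bond, and C4-N7 drops to a single bond. At the saddle point, C3, C4, N7 and N6 form a ring of four atoms, with O2 outside it. The product, `[NH2:6][N:7](O)[CH:4]=[C:3]=[O:2]`, is a ketene: C3 bears O2 and no nitrogen, and N7 has three single bonds, to the hydroxyl oxygen, to the amino nitrogen N6 and to C4. Both barriers are electronic energies in the gas phase, counted from the minimum at the reactant end of the path, on geometries from B3LYP-D3(BJ)/def2-SVP. At B3LYP-D3(BJ)/def2-SVP this step's barrier is 81.2 kcal/mol, at ωB97M-V/def2-TZVP 82.8 kcal/mol: a move by +1.6 kcal/mol. Its class, 67 steps computed alike, has a median of +2.0 kcal/mol for that change, with eight of ten from -0.9 kcal/mol to +4.8 kcal/mol: this step lies inside that span. A median move of +2.0 kcal/mol is less than the scatter around it: the allowance counts for more than the median; the barrier at ωB97M-V/def2-TZVP of a next step computed alike is estimated by its barrier at B3LYP-D3(BJ)/def2-SVP with the class's median added, give or take 2.9 kcal/mol: of the steps counted, eight of ten or more bear that out. This step itself: 81.2 kcal/mol at B3LYP-D3(BJ)/def2-SVP against 82.8 kcal/mol at ωB97M-V/def2-TZVP, 1.6 kcal/mol apart; with the median added 83.2 kcal/mol, 0.4 kcal/mol apart: within the allowance. This step belongs to the 67 steps counted.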